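`CC(C)[C:3]#[CH:7].Cl[B:1](Cl)[Cl:4]`

Which bonds have to be made and broken between C7, B1, C3 and Cl4 in `CC(C)[C:3]#[CH:7].Cl[B:1](Cl)[Cl:4]>>CC(C)/[C:3](=[CH:7]/[B:1](Cl)Cl)[Cl:4]`? The step drawn here, read from left to right, is a haloboration of an alkyne, boron and the halogen adding to one side over four centres.

What do you have on the left? You have two molecules: a terminal alkyne, its triple bond between C3 and C7, and boron trichloride, with B1 bound to three chlorines, Cl4 among them. And on the right? You have one molecule, an alkenyl dichloroborane. Two bonds are new: C7-B1 forms, joining the boron to the end carbon of the alkyne, and C3-Cl4 forms, placing the chlorine on the inner carbon. One bond is gone: B1-Cl4 breaks. What about the link between the two carbons? You find C7-C3 drawn as a triple bond on the left and as a double bond on the right. What else sits at the reacting atoms? C3 carries the isopropyl group, C7 carries its hydrogen, and B1 ends up with two chlorines. Across the double bond, as drawn, B1 and Cl4 stand cis to each other, and the isopropyl group stands trans to B1.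

The geometries, the harmonic frequencies and the energies all come from one level, B3LYP-D3(BJ)/def2-SVP in the gas phase; both reaction energies are differences between the separate, relaxed molecules of the two sides, product side less reactant side; throughout this class two molecules become one; free energies are for ideal gases at 298.15 K, each species at 1 atm. For this step the calculation gives a reaction energy of -24.3 kcal/mol in electronic energy and of -10.6 kcal/mol in free energy: its correction is +13.7 kcal/mol. By itself the entropy term is +11.2 kcal/mol: of two molecules' translation and rotation only one molecule's is left in the product; zero-point energy and thermal enthalpy make up the other +2.5 kcal/mol of the correction. Over all 22,021 computed steps in which two molecules become one, whatever their class, none larger than 28 non-hydrogen atoms, +18.1 kcal/mol is the median correction, and from +16.1 kcal/mol to +19.7 kcal/mol lie four in five; for a step whose class is not counted, that gives: electronic reaction energy plus 18.1 kcal/mol, margin 2.0 kcal/mol. The margin is too narrow for some kinds of joining, though, whose correction is only about 15 kcal/mol. Among 62 counted steps of this class the median correction is +13.7 kcal/mol; +12.6 kcal/mol to +14.6 kcal/mol holds four in five; this step lies inside that range. The finer rule puts the reaction energy in free energy of a further step of the class at its electronic reaction energy plus 13.7 kcal/mol, margin 1.1 kcal/mol, as far as that range reaches from the median; what the margin covers is the correction's spread, not the error of a reaction energy. Worked on this step, the rule by the count of molecules gives -6.2 kcal/mol; computed: -10.6 kcal/mol; 4.4 kcal/mol apart, outside the count's margin of 2.0 kcal/mol. With the class's median, -24.3 kcal/mol plus 13.7 kcal/mol, the estimate for this step, -10.6 kcal/mol, meets the computed value to the tenth; of the two the class's rule lands nearer.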